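On seeing `C[C:1](=O)[C@H:9](N)/[C:8](O)=[CH:6]\C>>C[C:1](=O)[C@@H:6](C)/[C:8](O)=[CH:9]\N`, one would think at once of an acetyl group walking across a three-carbon enol unit.

Read the drawing the way any scheme gets read. C1 is the carbonyl carbon of the acetyl group, and in the reactant it sits on C9, the carbon that also carries the amino group. C9 is joined to C8, which carries the hydroxyl group, and C8 has its double bond to C6, the carbon with the methyl group. In the product the acetyl group sits on C6 and the double bond runs from C8 to C9. So C9-C1 breaks and C1-C6 forms, while C8-C6 drops to a single bond and C9-C8 rises to a double bond. The amino group, the hydroxyl group and the methyl group all stay on the atoms that carry them in the reactant. The stereocentre moves as well: C9 carries it in the reactant and C6 in the product. C1, C9, C8 and C6 are the four atoms of the ring at the transition state.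

The forecaster reasoned that C1 must bridge C9 and C6 at once at the transition state. It reasoned that the amino group and the hydroxyl group would push electron density into the three-carbon piece. That push should let the bond to the acetyl carbon loosen with considerable charge separation. The forecaster pictured a partly cationic acetyl group leaving a partly anionic three-carbon piece. Such polar character should ease a shift that would be very costly in a simple hydrocarbon. The forecaster judged that the bridged geometry would still cost energy, and it guessed a figure for the barrier on that ground. For a bridged and nearly symmetric migration the transition state should be close to central. The forecaster expected C9-C1 to be the shorter of the two partial bonds, and it guessed a distance for each.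

Now to what the calculation does with this molecule. Barriers are counted from the minimum at the reactant end of the path; unless something else is named they are given in electronic energy, in the gas phase, at ωB97M-V/def2-TZVP//B3LYP-D3(BJ)/def2-SVP. From reactant to product, the path has a single stage. The two ends of the path come first, with a reaction energy in electronic energy between the minima at the two ends of the path at ωB97M-V/def2-TZVP//B3LYP-D3(BJ)/def2-SVP in the gas phase that comes to -1.3 kcal/mol. For anyone weighing up this step, the height of the climb is the number to look at. The calculation gives the shift a barrier in electronic energy above the minimum at the reactant end of the path at ωB97M-V/def2-TZVP//B3LYP-D3(BJ)/def2-SVP in the gas phase that comes to 55.5 kcal/mol. The blind forecast of 32.0 kcal/mol for the barrier in electronic energy above the minimum at the reactant end of the path at ωB97M-V/def2-TZVP//B3LYP-D3(BJ)/def2-SVP in the gas phase was 23.5 kcal/mol too low.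

Next comes the geometry of the bridge. The optimised structures begin with C9-C1 at 1.54 Å at the reactant end of the path and end with C1-C6 at 1.53 Å at the product end of the path. The saddle point has C1-C6 at 2.04 Å at the transition state. The forecast of 2.30 Å for C1-C6 was 0.26 Å too long. The bond that is breaking stands at C9-C1 at 2.04 Å. The forecast of 2.15 Å for C9-C1 was 0.11 Å too long, which counts as a hit. Set side by side, C1-C6 at the transition state, 2.04 Å, and C9-C1, 2.04 Å, are about the same.

One note of bookkeeping for the rest: charges are IAO charges and bond orders are Wiberg bond orders in the IAO basis, at B3LYP-D3(BJ)/def2-SVP. On the migrating carbon the calculation has a charge of 0.39 e on C1 at the reactant end of the path and a charge of 0.33 e on C1 at the transition state. The carbon it leaves shows a charge of -0.05 e on C9 at the reactant end of the path and a charge of -0.12 e on C9 at the transition state. The carbon it lands on shows a charge of -0.22 e on C6 at the reactant end of the path and a charge of -0.25 e on C6 at the transition state.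

The bonds themselves are the last thing to read. The saddle point carries a C1-C6 bond order of 0.44 and a C9-C1 bond order of 0.43. The other two bonds of the ring carry a C9-C8 bond order of 1.17 and a C8-C6 bond order of 1.22. Counted as progress, C1-C6 has made 45% of its change in bond order, and C9-C1 has made 56% of its change in bond order. On average the two forming and breaking bonds stand at 50% of their change in bond order, with a synchronicity of 0.90 at the transition state. The blind forecast that the transition state would be central holds: the transition state is central.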